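I start with what is drawn. In `c1ccc([CH2:1][F:6])cc1` the carbon C1 is a methylene group. It carries the fluorine F6 on one side and a phenyl ring on the other. The partner `CC[S-:9]` is an ethyl group ending in a sulfur, S9, with a formal negative charge. The products are `CC[S:9][CH2:1]c1ccccc1` and `[F-:6]`. So S9-C1 forms and C1-F6 breaks, all in the same step.

What would one expect from that alone? The forecaster reasoned that the phenyl ring next to the reacting carbon should stabilise the transition state. It reasoned that the polarisable sulfur anion should stay reactive in this medium. Against that, the forecaster argued that the strong bond to fluorine would have to stretch before the new bond could compensate. For the reaction energy, the forecaster thought that the new bond to sulfur would be the weaker one, but that the medium should stabilise the small fluoride anion strongly. It expected a slight net gain from these opposing effects.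

Now I need an energy, and a convention comes with it: the level is ωB97M-V/def2-TZVP//B3LYP-D3(BJ)/ma-def2-SVP (with p functions on hydrogen) in a conductor-like polarizable continuum model of acetonitrile and the energies are given in electronic energy, unless something else is named; a barrier is counted from the separated molecules; the geometries were optimised in that medium too. For the climb to the saddle point the calculation finds a barrier of 18.8 kcal/mol in electronic energy above the separated molecules at ωB97M-V/def2-TZVP//B3LYP-D3(BJ)/ma-def2-SVP (with p functions on hydrogen) in a conductor-like polarizable continuum model of acetonitrile. The blind forecast of 22.0 kcal/mol for the barrier in electronic energy above the separated molecules at ωB97M-V/def2-TZVP//B3LYP-D3(BJ)/ma-def2-SVP (with p functions on hydrogen) in a conductor-like polarizable continuum model of acetonitrile was 3.2 kcal/mol too high. Across the whole step I get a reaction energy in electronic energy between the separate, relaxed molecules of the two sides at ωB97M-V/def2-TZVP//B3LYP-D3(BJ)/ma-def2-SVP (with p functions on hydrogen) in a conductor-like polarizable continuum model of acetonitrile that comes to -11.6 kcal/mol. On that quantity, the blind forecast of -5.0 kcal/mol for the reaction energy in electronic energy between the separate, relaxed molecules of the two sides at ωB97M-V/def2-TZVP//B3LYP-D3(BJ)/ma-def2-SVP (with p functions on hydrogen) in a conductor-like polarizable continuum model of acetonitrile was 6.6 kcal/mol too high.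

That is one number for this saddle point. I go on through the other ways of quoting it. As for vibrations, going from electronic energy to electronic energy with zero-point energy at B3LYP-D3(BJ)/ma-def2-SVP (with p functions on hydrogen) in a conductor-like polarizable continuum model of acetonitrile moves the barrier, counted from the separated molecules, by 0.7 kcal/mol, which counts as about the same. Next, going from electronic energy to enthalpy at B3LYP-D3(BJ)/ma-def2-SVP (with p functions on hydrogen) in a conductor-like polarizable continuum model of acetonitrile moves the barrier, counted from the separated molecules, by 0.4 kcal/mol, which counts as about the same. Then the free energy, where I arrive at a barrier of 29.6 kcal/mol in free energy (harmonic, 1 atm) above the separated molecules at ωB97M-V/def2-TZVP//B3LYP-D3(BJ)/ma-def2-SVP (with p functions on hydrogen) in a conductor-like polarizable continuum model of acetonitrile. With the low modes handled differently, the same saddle point has a barrier of 30.3 kcal/mol in free energy (low modes after Grimme, 1 atm) above the separated molecules at ωB97M-V/def2-TZVP//B3LYP-D3(BJ)/ma-def2-SVP (with p functions on hydrogen) in a conductor-like polarizable continuum model of acetonitrile. The standard state of a free energy is the concentration or pressure at which every species is taken to be present. Changing it leaves me with a barrier of 27.7 kcal/mol in free energy (harmonic, 1 M) above the separated molecules at ωB97M-V/def2-TZVP//B3LYP-D3(BJ)/ma-def2-SVP (with p functions on hydrogen) in a conductor-like polarizable continuum model of acetonitrile.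

Now the starting point of the count. I move it. In the new count the saddle point has a barrier of 23.1 kcal/mol in electronic energy above the complex of the two partners at ωB97M-V/def2-TZVP//B3LYP-D3(BJ)/ma-def2-SVP (with p functions on hydrogen) in a conductor-like polarizable continuum model of acetonitrile. In free energy from this same zero, I find a barrier of 23.8 kcal/mol in free energy (harmonic, 1 atm) above the complex of the two partners at ωB97M-V/def2-TZVP//B3LYP-D3(BJ)/ma-def2-SVP (with p functions on hydrogen) in a conductor-like polarizable continuum model of acetonitrile. How far apart do the two zeros lie at the level of the geometries? There, counted from the complex of the two partners the barrier in electronic energy at B3LYP-D3(BJ)/ma-def2-SVP (with p functions on hydrogen) in a conductor-like polarizable continuum model of acetonitrile is 4.0 kcal/mol higher than counted from the separated molecules. Keep basis-set superposition in mind: with a double-zeta basis, partners that sit close use each other's basis functions, so the complex and the saddle point both come out a few kcal/mol too low relative to the separated molecules.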